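Student: What does the barrier of this step come to in two kinds of calculation, and what do I allow for on a next step of its kind?

Tutor: Begin with the drawing: `[C:7](=[NH:9])=[CH2:2].O=[CH:3][NH2:8]>>[H]/[N:9]=[C:7](/[CH2:2][CH:3]=O)[NH2:8]`. Sorted by what happens to the bonds, this step stands with steps that start from two molecules, from a public data set, recomputed alike, in which likewise a carbon-carbon bond forms, a carbon-nitrogen bond forms, a carbon-nitrogen bond breaks and a carbon-carbon double bond becomes a single bond. Of a structure only the changing bonds, and which of them have an atom in common, decide on membership; 10 non-hydrogen atoms is the largest member's size.

One molecule is the parent ketenimine: C7 stands in the middle of a cumulated chain, with a double bond to the methylene end C2, which bears two hydrogens, and a double bond to N9, which bears one hydrogen. The other is formamide: the formyl carbon C3 bears one hydrogen, the carbonyl oxygen and the amino nitrogen N8, which bears two hydrogens. In the step the amino group passes from C3 to C7: the N8-C3 bond breaks and the C7-N8 bond forms. The formyl carbon C3 takes up C2 through a new C2-C3 bond, and C2-C7 drops to a single bond. The reacting atoms C2, C3, N8 and C7 form a ring of four at the saddle point, and N9 lies outside that ring. In the product C2 is a methylene group between the formyl carbon C3 and C7, and C7 bears the amino group on N8 beside N9.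

On geometries from B3LYP-D3(BJ)/def2-SVP throughout: electronic energies in the gas phase, with barriers from the separated molecules. This step's barrier reads 47.5 kcal/mol at B3LYP/def2-SVP and 42.5 kcal/mol at B3LYP-D3(BJ)/def2-SVP, a move by -5.0 kcal/mol. For that change the class's median is -7.1 kcal/mol over 217 steps computed alike; eight of ten lie between -9.3 kcal/mol and -5.9 kcal/mol; this step lies over the upper end of that span. For a next step of this class computed alike, add the class's median to its barrier at B3LYP/def2-SVP and allow 2.2 kcal/mol either way for the barrier at B3LYP-D3(BJ)/def2-SVP: it held in eight of ten or more of these steps. Taken as it is, this step's barrier at B3LYP/def2-SVP misses the one at B3LYP-D3(BJ)/def2-SVP by 5.0 kcal/mol; with the median added the sum reads 40.4 kcal/mol and misses by 2.1 kcal/mol: within the allowance; that allowance is the span's longer side from the median: a step can lie beyond the end nearer the median and within the allowance. This step belongs to the 217 steps counted.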